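`C1C/[C:8](=[N:3]/[H])[O:4][CH2:5]C1`

What has to be made and what has to be broken before any energy is worth asking for? One new bond, H3-H5, forms. Three bonds break: C5-H5, C8-O4 and N3-H3. Alongside these, C5-O4 rises to a double bond, and the double bond N3-C8 becomes a triple bond. The whole change reads `C1C/[C:8](=[N:3]/[H])[O:4][CH2:5]C1>>[H][H].C(C[C:8]#[N:3])C[CH:5]=[O:4]`.

The starting molecule `[H]/[N:3]=[C:8]1/CCC[CH2:5][O:4]1` is a ring of six atoms as drawn, five carbons and the oxygen O4, with the imine nitrogen N3 standing outside it on C8. H3 is bound to N3. H5 is bound to C5, the carbon on the other side of O4. Breaking C8-O4 opens the drawn ring, so the heavy atoms end up as one open chain, `[N:3]#[C:8]CCC[CH:5]=[O:4]`, with a cyano group at one end and an aldehyde group at the other. The two hydrogens leave as `[H][H]`. At the saddle point the reacting atoms H3, N3, C8, O4, C5 and H5 form a ring of six atoms.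

A sceptic asks what a barrier for this step means before hearing one. At which level were the structures found, and from where is the barrier counted? The convention is this: energies are given in electronic energy at B3LYP-D3(BJ)/def2-SVP in the gas phase, unless something else is named, and a barrier is counted from the minimum at the reactant end of the path. The saddle point and the minima on both sides were optimised there, and each of the other levels is a single point on those structures.

How far does the number depend on the level chosen? Which way does each change of level go, and by how much? These questions have to be put separately for each level.

Start with the level that keeps the basis set of the optimisation: in electronic energy in the gas phase, the change from B3LYP-D3(BJ)/def2-SVP to B3LYP/def2-SVP//B3LYP-D3(BJ)/def2-SVP raises the barrier, counted from the minimum at the reactant end of the path, by 1.9 kcal/mol.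

Next, what happens with another functional and another basis set at once? Here, in electronic energy in the gas phase, the change from B3LYP-D3(BJ)/def2-SVP to M06-2X/def2-TZVP//B3LYP-D3(BJ)/def2-SVP raises the barrier, counted from the minimum at the reactant end of the path, by 5.8 kcal/mol.

And the remaining level? For it, in electronic energy in the gas phase, the change from B3LYP-D3(BJ)/def2-SVP to ωB97M-V/def2-TZVP//B3LYP-D3(BJ)/def2-SVP raises the barrier, counted from the minimum at the reactant end of the path, by 4.7 kcal/mol.

With the shifts known, how high is the barrier itself in each case? Taken in the same order, on the geometries optimised at B3LYP-D3(BJ)/def2-SVP, the saddle point's and those of the minima on both sides, the barrier in electronic energy above the minimum at the reactant end of the path in the gas phase comes to 83.8 kcal/mol at B3LYP-D3(BJ)/def2-SVP, 85.7 kcal/mol at B3LYP/def2-SVP, 89.6 kcal/mol at M06-2X/def2-TZVP and 88.5 kcal/mol at ωB97M-V/def2-TZVP.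

What does the step cost or give back between its two ends? The optimisation level yields a reaction energy in electronic energy between the minima at the two ends of the path at B3LYP-D3(BJ)/def2-SVP in the gas phase that comes to 29.9 kcal/mol. The single points then bring a reaction energy in electronic energy between the minima at the two ends of the path at B3LYP/def2-SVP//B3LYP-D3(BJ)/def2-SVP in the gas phase that comes to 28.8 kcal/mol. The third level in the order has a reaction energy in electronic energy between the minima at the two ends of the path at M06-2X/def2-TZVP//B3LYP-D3(BJ)/def2-SVP in the gas phase that comes to 27.9 kcal/mol. The fourth comes with a reaction energy in electronic energy between the minima at the two ends of the path at ωB97M-V/def2-TZVP//B3LYP-D3(BJ)/def2-SVP in the gas phase that comes to 28.1 kcal/mol.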